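Which bonds have to change in `C[C:7]#[N+:3][CH-:4]/[CH:2]=[C:1](/c1ccc(Cl)cc1)[CH3:6]>>C/[CH:7]=[N:3]/[CH:4]=[CH:2]\[C:1](c1ccc(Cl)cc1)=[CH2:6]`, and what stands at each reacting atom?

The bond to make is H6-C7, and the bond to break is H6-C6. The step drawn here, read from left to right, is a [1,6] shift of hydrogen from a methyl group, cis to the dipole on the far carbon of the vinyl group, to the nitrile carbon of a C-vinyl nitrile ylide, giving a 2-azatriene.

Start with the reactant. C7 carries a methyl group and is joined to N3 by a triple bond. N3 bears the formal positive charge, and C4, which holds one hydrogen, bears the formal negative charge. C4 is bonded to C2, and a double bond joins C2 to C1. C1 carries the para-chlorophenyl group and also C6, a methyl carbon with H6 as one of its three hydrogens.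

Now the product. C7 holds the former H6, its methyl group and a double bond to N3, and no atom bears a formal charge. C6 is a terminal methylene carbon: C6-C1 rises to a double bond, C1-C2 drops to a single bond, and C2-C4 rises to a double bond. The six atoms from C7 through N3, C4, C2 and C1 to C6 form an open chain of alternating double and single bonds.

The level is B3LYP-D3(BJ)/def2-SVP throughout, and the kind of energy is electronic; every barrier is taken from the reactant at its lowest located minimum; no structure was relaxed in a solvent model: each such model acts on the gas-phase geometries as they are. In a conductor-like polarizable continuum model of acetonitrile this step's barrier is 13.7 kcal/mol; in the SMD (solvation model based on density) continuum model of acetonitrile it is 14.2 kcal/mol, and the shift is +0.5 kcal/mol. With 166 steps of this class counted, the barrier shifts by a median of +0.6 kcal/mol, in eight of ten steps by +0.5 kcal/mol to +0.8 kcal/mol; this step is one of the counted; it lies at the lower edge of that span. Turning to a further step of this class, to get the barrier in the SMD model of acetonitrile, add 0.6 kcal/mol to the one in the conductor-like model of acetonitrile, the margin being 0.2 kcal/mol, the farthest that the span runs from its median; the margin is as wide as the shift scatters in the class and says nothing of a model's accuracy. Taking this step as the case, 13.7 kcal/mol plus 0.6 kcal/mol is 14.3 kcal/mol; computed in the SMD model of acetonitrile, the barrier is 14.2 kcal/mol, and that leaves 0.1 kcal/mol, inside the margin; without the 0.6 kcal/mol of the rule the gap is 0.5 kcal/mol.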